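Let us put both molecules on the board and read them as drawn. The azide `N#CC[N:6]=[N+:2]=[N-:8]` carries a cyanomethyl group on N6. N2 sits in the middle of the chain of three nitrogens, and N8 at the other end bears no substituent. The alkene `[CH2:3]=[CH:1]CC#N` has a cyanomethyl group on C1, and C3 is a bare methylene end. Each cyano group is one carbon removed from the reacting atoms.

Two bonds form whichever way the partners meet, and there are two ways to join the ends. N6 can go to C3 and N8 to C1: we call that the substituted carbon at terminal nitrogen path, `N#CC[N:6]=[N+:2]=[N-:8].N#CC[CH:1]=[CH2:3]>>N#CC[N:6]1[N:2]=[N:8][C@@H:1](CC#N)[CH2:3]1`. Or N6 can go to C1 and N8 to C3: that is the substituted carbon at substituted nitrogen path, `N#CC[N:6]=[N+:2]=[N-:8].N#CC[CH:1]=[CH2:3]>>N#CC[N:6]1[N:2]=[N:8][CH2:3][C@H:1]1CC#N`. On both paths C1-C3 drops to a single bond, N6-N2 drops to a single bond, and a ring of five atoms closes. In the product `N#CC[C@@H:1]1[CH2:3][N:8]=[N:2][N:6]1CC#N` the two cyanomethyl groups stand on the neighbouring ring atoms N6 and C1. In the product `N#CC[C@H:1]1[CH2:3][N:6](CC#N)[N:2]=[N:8]1` C1 is bonded to N8 and C3 to N6.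

What would a forecaster make of this with only the drawings in hand? The forecaster reasoned that the cyanomethyl group on N6 would lower the empty orbital of the azide, but mistakenly put the largest lobe of that orbital on N6, when the end with the larger lobe is the terminal nitrogen, N8. It reasoned that the filled orbital of the alkene would keep its larger lobe on C3. The forecaster expected that large lobe would meet large lobe, which on its mistaken picture of the azide meant pairing N6 with C3 and N8 with C1. The forecaster argued that the two cyanomethyl groups would get in each other's way if they ended up adjacent in the forming ring. The forecaster expected that the substituted carbon at terminal nitrogen path would have the lower barrier.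

Barriers are counted from the separated molecules; unless something else is named they are given in electronic energy, in the gas phase, at ωB97M-V/def2-TZVP//B3LYP-D3(BJ)/def2-SVP. Concerning the two barriers, the blind forecast that the substituted carbon at terminal nitrogen path would have the lower barrier does not hold: the barrier in electronic energy above the separated molecules at ωB97M-V/def2-TZVP//B3LYP-D3(BJ)/def2-SVP in the gas phase on the substituted carbon at substituted nitrogen path, 16.4 kcal/mol, and that on the substituted carbon at terminal nitrogen path, 17.0 kcal/mol, are about the same.

Now we go to the saddle points themselves. By bond order is meant the Wiberg bond order in the IAO basis, by charge the IAO charge, at B3LYP-D3(BJ)/def2-SVP. We begin with the two new bonds of the substituted carbon at terminal nitrogen path: N6-C3 has made 37% of its change in bond order at the transition state of the substituted carbon at terminal nitrogen path, and N8-C1 has made 36% of its change in bond order. N6-C3 and N8-C1 are about equally far along at the transition state of the substituted carbon at terminal nitrogen path. On the other path the new bonds are N6-C1 and N8-C3: N6-C1 has made 33% of its change in bond order at the transition state of the substituted carbon at substituted nitrogen path, and N8-C3 has made 38% of its change in bond order. Placing each saddle point along its path, the transition state is early in both paths.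

Setting the two barriers side by side, the barrier in electronic energy above the separated molecules at ωB97M-V/def2-TZVP//B3LYP-D3(BJ)/def2-SVP in the gas phase of the substituted carbon at terminal nitrogen path and that of the substituted carbon at substituted nitrogen path lie 0.6 kcal/mol apart, which counts as about the same. The substituted carbon at substituted nitrogen path and the substituted carbon at terminal nitrogen path lie too close to name a winner.

Next we write the charges on the azide ends next to each other. The charge on N6 at the transition state of the substituted carbon at terminal nitrogen path, -0.19 e, is more positive than that at the transition state of the substituted carbon at substituted nitrogen path, -0.22 e. The charge on N8 at the transition state of the substituted carbon at terminal nitrogen path, -0.16 e, is more negative than that at the transition state of the substituted carbon at substituted nitrogen path, -0.13 e. The alkene end of the saddle point on the substituted carbon at terminal nitrogen path shows C3 with a charge of -0.25 e at the transition state of the substituted carbon at terminal nitrogen path and C1 with a charge of -0.14 e. The alkene end on the other path shows C1 with a charge of -0.09 e at the transition state of the substituted carbon at substituted nitrogen path and C3 with a charge of -0.29 e.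

We now look at the two ring products, and the reaction energy in electronic energy between the separate, relaxed molecules of the two sides at ωB97M-V/def2-TZVP//B3LYP-D3(BJ)/def2-SVP in the gas phase on the substituted carbon at substituted nitrogen path, -33.5 kcal/mol, and that on the substituted carbon at terminal nitrogen path, -34.1 kcal/mol, are about the same. A last comparison of the barriers comes from the same saddle points: the barrier in electronic energy above the separated molecules at B3LYP-D3(BJ)/def2-SVP in the gas phase on the substituted carbon at substituted nitrogen path, 9.9 kcal/mol, and that on the substituted carbon at terminal nitrogen path, 10.6 kcal/mol, are about the same.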